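Structures first. `[CH2:7]=[C:8](Cl)[CH:6]=[O:3]` has a chlorine on C8, and C8 sits between the methylene end C7 and the aldehyde carbon C6, which carries the carbonyl oxygen O3. `C/[CH:5]=[CH:2]/Sc1ccccc1` has the phenylthio group on C2 and a methyl group on C5, and C2 and C5 share the double bond.

As drawn, the two combine like this: `Cl[C:8](=[CH2:7])[CH:6]=[O:3].C/[CH:5]=[CH:2]/Sc1ccccc1>>C[C@@H:5]1[CH2:7][C:8](Cl)=[CH:6][O:3][C@H:2]1Sc1ccccc1`. Two bonds form, C7-C5 and O3-C2. C7-C8, C6-O3 and C5-C2 each drop to a single bond, and C8-C6 rises to a double bond. In the product, C2 holds both O3 and the sulfur, C5 keeps the methyl group, and the chlorine stays on C8. The product ring has six atoms, one of them oxygen.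

The step drawn here, read from left to right, is a hetero-Diels-Alder reaction of a heterodiene with an alkene. The donor group on the alkene sits under the heterodiene's two inner atoms, and the group on the alkene's other carbon points away from them.

What would one expect from the structures alone? The forecaster reasoned that the chlorine on C8 and the carbonyl would make C7 strongly electrophilic. It expected C5 to attack C7. The forecaster judged the phenylthio group a weaker donor than an alkoxy group. It thought the methyl group on C5 would add a cost. The forecaster concluded that the barrier should be not low.

For the energy of the whole step, the forecaster reasoned that the exchange of bonds would be favourable. It expected the loss of the strong carbon-oxygen pi bond to limit the gain. It thought the chlorine-bearing enol ether would bring no special stabilisation. The forecaster concluded that the energy release should be moderate.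

Now the numbers, and first the convention for these notes: energies are given in electronic energy at ωB97M-V/def2-TZVP//B3LYP-D3(BJ)/def2-SVP in the gas phase and a barrier is counted from the separated molecules, unless something else is named. How high is the climb? The saddle point has a barrier of 16.2 kcal/mol in electronic energy above the separated molecules at ωB97M-V/def2-TZVP//B3LYP-D3(BJ)/def2-SVP in the gas phase. On the height of that climb, the blind forecast of 21.0 kcal/mol for the barrier in electronic energy above the separated molecules at ωB97M-V/def2-TZVP//B3LYP-D3(BJ)/def2-SVP in the gas phase lies 4.8 kcal/mol over the calculated value.

One saddle point can carry several barrier numbers, all correct, so the next thing to note is the level. Level after level on the same structures (the saddle point and the minima on both sides, from B3LYP-D3(BJ)/def2-SVP), the barrier in electronic energy above the separated molecules in the gas phase reads 7.4 kcal/mol at B3LYP-D3(BJ)/def2-SVP, 18.5 kcal/mol at B3LYP/6-31G(d), 8.2 kcal/mol at B3LYP-D3(BJ)/6-31G(d), 16.2 kcal/mol at ωB97X-D/def2-TZVP and 16.2 kcal/mol at ωB97M-V/def2-TZVP.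

Now each shift on its own. With B3LYP-D3(BJ)/def2-SVP as the reference, B3LYP/6-31G(d)//B3LYP-D3(BJ)/def2-SVP gives a barrier, counted from the separated molecules, that is 11.1 kcal/mol higher, in electronic energy in the gas phase. Putting the dispersion term back in the small basis, with B3LYP-D3(BJ)/def2-SVP as the reference, B3LYP-D3(BJ)/6-31G(d)//B3LYP-D3(BJ)/def2-SVP moves the barrier, counted from the separated molecules, by no more than 0.8 kcal/mol, in electronic energy in the gas phase: the two values count as about the same. For the range-separated functional, with B3LYP-D3(BJ)/def2-SVP as the reference, ωB97X-D/def2-TZVP//B3LYP-D3(BJ)/def2-SVP gives a barrier, counted from the separated molecules, that is 8.8 kcal/mol higher, in electronic energy in the gas phase.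

Continuum media come last, four of them. Going from the gas phase to a conductor-like polarizable continuum model of acetonitrile at B3LYP-D3(BJ)/def2-SVP, in electronic energy, moves the barrier, counted from the separated molecules, by 0.1 kcal/mol: the two values count as about the same. Going from the gas phase to the SMD (solvation model based on density) continuum model of acetonitrile at B3LYP-D3(BJ)/def2-SVP, in electronic energy, moves the barrier, counted from the separated molecules, by 0.1 kcal/mol: the two values count as about the same. Changing the solvent, going from the gas phase to a conductor-like polarizable continuum model of toluene at B3LYP-D3(BJ)/def2-SVP, in electronic energy, moves the barrier, counted from the separated molecules, by 0.0 kcal/mol: the two values count as about the same. Finally, going from the gas phase to the SMD (solvation model based on density) continuum model of toluene at B3LYP-D3(BJ)/def2-SVP, in electronic energy, moves the barrier, counted from the separated molecules, by 0.6 kcal/mol: the two values count as about the same.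

Where does the step lead? The step has a reaction energy that comes to -21.9 kcal/mol in electronic energy between the minima at the two ends of the path at B3LYP-D3(BJ)/def2-SVP in the gas phase. The path also shows a reaction energy that comes to -25.4 kcal/mol in electronic energy between the minima at the two ends of the path at ωB97M-V/def2-TZVP//B3LYP-D3(BJ)/def2-SVP in the gas phase. The calculation gives a reaction energy that comes to -32.3 kcal/mol in electronic energy between the separate, relaxed molecules of the two sides at ωB97M-V/def2-TZVP//B3LYP-D3(BJ)/def2-SVP in the gas phase. The blind forecast of -19.0 kcal/mol for the reaction energy in electronic energy between the separate, relaxed molecules of the two sides at ωB97M-V/def2-TZVP//B3LYP-D3(BJ)/def2-SVP in the gas phase lies 13.3 kcal/mol over the calculated value.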